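We start where the forecaster started, with the drawing alone: `C[O:4][C:1](=[O:8])[C:6](=O)C(N)=O>>[O+:8]#[C-:1].C[O:4][C:6](=O)C(N)=O`. The forecaster thought of a decarbonylation: C1 should leave as carbon monoxide while O4 should walk over to the neighbouring ketone carbon C6. Let us read the board before we go on. On the left stands one molecule, in which C1 carries O8 and O4 and is joined to C6, and C6 bears its own carbonyl oxygen and the amide group. On the right stand two molecules: carbon monoxide, made of C1 and O8, and an ester in which O4 is bonded to C6. So C6-O4 forms, while C6-C1 and C1-O4 break.

Now let us follow the forecaster's thinking to its end. The forecaster reasoned that O4 would have to attack C6 through a triangle of C1, C6 and O4. It expected the cost of the step to come from that triangle and from C1, which would carry carbene-like character until it was free carbon monoxide. The forecaster judged C6 to be electrophilic, and it expected that carbon to welcome the lone pair of O4. It thought that the carbonyl oxygen on C6 and the amide group could take up some of the developing negative charge. O8 was thought to stay largely a carbonyl oxygen at the saddle point and to give little stabilisation. The forecaster concluded that the substituents would do modest work on the barrier.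

For the geometry, the forecaster expected C6-C1 and C6-O4 to have comparable, intermediate lengths at the saddle point. It pictured C6-C1 as stretched and C6-O4 as partly formed. It reasoned that both bonds would stand at an intermediate point and that the carbon monoxide fragment would still be bound, so the transition state should be central.

We turn to the calculation now, one bond at a time. It locates a saddle point with a single imaginary frequency of 452i cm-1. The new bond ends up with a C6-O4 distance of 1.33 Å at the product end of the path, and the optimised saddle structure has a C6-O4 distance of 1.69 Å at the transition state. The forecast of 1.95 Å for C6-O4 is 0.26 Å longer than the calculated value.

Next we take the carbon-carbon bond on the board, which starts from a C6-C1 distance of 1.54 Å at the reactant end of the path and stands at a C6-C1 distance of 1.57 Å at the transition state. Concerning C6-C1, the forecast of 1.95 Å for C6-C1 is 0.38 Å longer than the calculated value. The remaining bond, C1-O4, has a C1-O4 distance of 1.33 Å at the reactant end of the path and a C1-O4 distance of 1.90 Å at the transition state.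

We need one convention on the board at this point. Bond orders are Wiberg bond orders in the IAO basis and charges are IAO charges, at B3LYP-D3(BJ)/def2-SVP. With that in hand, the saddle structure carries a C6-O4 bond order of 0.51 at the transition state, a C6-C1 bond order of 0.79 and a C1-O4 bond order of 0.37. At the other end of C1 we find a C1-O8 bond order of 2.26. Let us also write down the charges: O4 carries a charge of -0.30 e on O4 at the reactant end of the path and then a charge of -0.41 e on O4 at the transition state, and C6 carries a charge of 0.27 e on C6 at the reactant end of the path and then a charge of 0.36 e on C6 at the transition state.

How far has each bond come? C1-O4 has made 67% of its change in bond order. C6-O4 has made 43% of its change in bond order. C6-C1 has made 11% of its change in bond order. The three forming and breaking bonds have made 40% of their change in bond order on average. Now we look at the motion across the saddle point. Of the stretching of the three forming and breaking bonds in the imaginary mode, C1-O4 makes up 47%, and of the stretching of the three forming and breaking bonds in the imaginary mode, C6-O4 makes up 40%. Along the path C1-O4 changes before C6-C1, and the path runs in one stage. As for the look of the transition state, the blind forecast that the transition state would be central holds: the transition state is central.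

That leaves the question of what the step costs, and energies are given in electronic energy at ωB97M-V/def2-TZVP//B3LYP-D3(BJ)/def2-SVP in the gas phase, unless something else is named, and a barrier is counted from the minimum at the reactant end of the path. The whole step comes with a reaction energy in electronic energy between the minima at the two ends of the path at ωB97M-V/def2-TZVP//B3LYP-D3(BJ)/def2-SVP in the gas phase that comes to -9.7 kcal/mol. The climb to the saddle point comes out as a barrier of 44.7 kcal/mol in electronic energy above the minimum at the reactant end of the path at ωB97M-V/def2-TZVP//B3LYP-D3(BJ)/def2-SVP in the gas phase. The blind forecast of 52.0 kcal/mol for the barrier in electronic energy above the minimum at the reactant end of the path at ωB97M-V/def2-TZVP//B3LYP-D3(BJ)/def2-SVP in the gas phase lies 7.3 kcal/mol over the calculated value.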